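Groups first, straight off the drawing: `CC(=O)/[CH:2]=[N+:5](/C)[O-:8].C/[CH:9]=[CH:1]\OC(F)(F)F>>CC(=O)[C@H:2]1[N:5](C)[O:8][C@@H:9](C)[C@H:1]1OC(F)(F)F`. C2 carries an acetyl group and is double-bonded to N5, which bears a methyl group and O8. N5 has the formal positive charge and O8 the negative one. On the other molecule, C1 carries the trifluoromethoxy group and C9 a methyl group, and these two carbons share the double bond.

C2-C1 forms and O8-C9 forms, so C2, N5, O8, C9 and C1 close into a ring of five atoms. C2-N5 drops to a single bond, and C1-C9 drops to a single bond.

The step drawn here, read from left to right, is a 1,3-dipolar cycloaddition of a nitrone to an alkene.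

The saddle point here is exo, with the acetyl carbonyl group s-trans to the reacting C2-N5 double bond.

Before any numbers, the forecaster's reasoning. The forecaster reasoned that the acetyl group on C2 would lower the frontier orbital energies of the dipole. It expected the oxygen on C1 to raise the alkene's orbital energy through its lone pair. The forecaster thought the trifluoromethyl group on that oxygen would damp this donation. Those effects should bring the barrier below that of a plain alkene. The weakened donation and the cis-disubstitution should keep it from going very low. For the energy of the whole step, the forecaster reasoned that two new sigma bonds in place of two pi bonds would make the reaction energy strongly negative.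

So how high is the climb? The level is ωB97M-V/def2-TZVP//B3LYP-D3(BJ)/def2-SVP in the gas phase, the energies are given in electronic energy and a barrier is counted from the separated molecules, unless something else is named. The calculation gives a barrier that comes to 15.9 kcal/mol in electronic energy above the separated molecules at ωB97M-V/def2-TZVP//B3LYP-D3(BJ)/def2-SVP in the gas phase. The blind forecast of 13.0 kcal/mol for the barrier in electronic energy above the separated molecules at ωB97M-V/def2-TZVP//B3LYP-D3(BJ)/def2-SVP in the gas phase lies 2.9 kcal/mol under the calculated value.

Now the same saddle point in other kinds of energy. Zero-point energy comes first, with a barrier that comes to 16.7 kcal/mol in electronic energy with zero-point energy above the separated molecules at ωB97M-V/def2-TZVP//B3LYP-D3(BJ)/def2-SVP in the gas phase. At B3LYP-D3(BJ)/def2-SVP in the gas phase, electronic energy with zero-point energy in place of electronic energy moves the barrier, counted from the separated molecules, by 0.8 kcal/mol: the two values count as about the same.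

The enthalpy of activation is the heat content of the saddle point minus that of the separated molecules: the electronic difference plus zero-point and thermal terms. Here the calculation lands on a barrier that comes to 16.2 kcal/mol in enthalpy above the separated molecules at ωB97M-V/def2-TZVP//B3LYP-D3(BJ)/def2-SVP in the gas phase. At B3LYP-D3(BJ)/def2-SVP in the gas phase, enthalpy in place of electronic energy moves the barrier, counted from the separated molecules, by 0.3 kcal/mol: the two values count as about the same.

Free energy is the next kind, and it shows a barrier that comes to 30.5 kcal/mol in free energy (harmonic, 1 atm) above the separated molecules at ωB97M-V/def2-TZVP//B3LYP-D3(BJ)/def2-SVP in the gas phase. At B3LYP-D3(BJ)/def2-SVP in the gas phase, free energy (harmonic, 1 atm) in place of electronic energy raises the barrier, counted from the separated molecules, by 14.6 kcal/mol. Treating the low modes differently gives a barrier that comes to 31.0 kcal/mol in free energy (low modes after Grimme, 1 atm) above the separated molecules at ωB97M-V/def2-TZVP//B3LYP-D3(BJ)/def2-SVP in the gas phase. A change of standard state gives a barrier that comes to 28.6 kcal/mol in free energy (harmonic, 1 M) above the separated molecules at ωB97M-V/def2-TZVP//B3LYP-D3(BJ)/def2-SVP in the gas phase. With both changes in place, the calculation has a barrier that comes to 29.1 kcal/mol in free energy (low modes after Grimme, 1 M) above the separated molecules at ωB97M-V/def2-TZVP//B3LYP-D3(BJ)/def2-SVP in the gas phase.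

On to the level of theory, keeping the geometries fixed. The barrier in electronic energy above the separated molecules in the gas phase, always with the saddle point and the minima on both sides as optimised at B3LYP-D3(BJ)/def2-SVP, comes to 11.1 kcal/mol at B3LYP-D3(BJ)/def2-SVP, 21.4 kcal/mol at B3LYP/6-31G(d), 12.2 kcal/mol at M06-2X/6-31G(d), 10.4 kcal/mol at PBE0-D3(BJ)/def2-SVP and 15.9 kcal/mol at ωB97M-V/def2-TZVP. Shift by shift: with B3LYP-D3(BJ)/def2-SVP as the reference, B3LYP/6-31G(d)//B3LYP-D3(BJ)/def2-SVP gives a barrier, counted from the separated molecules, that is 10.3 kcal/mol higher, in electronic energy in the gas phase. Then, with B3LYP-D3(BJ)/def2-SVP as the reference, M06-2X/6-31G(d)//B3LYP-D3(BJ)/def2-SVP gives a barrier, counted from the separated molecules, that is 1.1 kcal/mol higher, in electronic energy in the gas phase. Finally, with B3LYP-D3(BJ)/def2-SVP as the reference, PBE0-D3(BJ)/def2-SVP//B3LYP-D3(BJ)/def2-SVP moves the barrier, counted from the separated molecules, by no more than 0.7 kcal/mol, in electronic energy in the gas phase: the two values count as about the same.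

Now where the step leads. The step has a reaction energy of -32.5 kcal/mol in electronic energy between the separate, relaxed molecules of the two sides at ωB97M-V/def2-TZVP//B3LYP-D3(BJ)/def2-SVP in the gas phase. The blind forecast of -28.0 kcal/mol for the reaction energy in electronic energy between the separate, relaxed molecules of the two sides at ωB97M-V/def2-TZVP//B3LYP-D3(BJ)/def2-SVP in the gas phase lies 4.5 kcal/mol over the calculated value. The path itself shows a reaction energy of -26.9 kcal/mol in electronic energy between the minima at the two ends of the path at ωB97M-V/def2-TZVP//B3LYP-D3(BJ)/def2-SVP in the gas phase. The geometry's own level shows a reaction energy of -18.4 kcal/mol in electronic energy between the minima at the two ends of the path at B3LYP-D3(BJ)/def2-SVP in the gas phase.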